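Trust nothing that the drawing has not earned, and start at the reactant end, where every bond is still as drawn: `C/[N+:7]([O-:2])=[CH:5]/c1ccc(F)cc1.C[C:3]#[C:8]CO>>C[N:7]1[O:2][C:8](CO)=[C:3](C)[C@H:5]1c1ccc(F)cc1`. On the left, N7 carries a methyl group and a formal positive charge, O2 is bonded to N7 and carries a formal negative charge, and N7 is double-bonded to C5. C5 holds one hydrogen and a benzene ring with a fluorine para to it. On the right, C3 and C8 share a triple bond; C3 carries a methyl group and C8 a hydroxymethyl group. The step drawn here, read from left to right, is a 1,3-dipolar cycloaddition of a nitrone to an alkyne.

Read the right-hand side of the arrow with the same suspicion. Two bonds form: C5-C3 and O2-C8. The new ring holds N7, O2, C8, C3 and C5, five atoms in all, with the methyl group still on N7. C5-N7 drops to a single bond, and C3-C8 stands double in the drawing of the product. N7-O2 is drawn single on both sides. The drawing says which atoms end up joined; it gives no height and no place on the path.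

Numbers count only once their terms are fixed. The setting, unless another is named: electronic energy, B3LYP-D3(BJ)/def2-SVP, the gas phase, with a barrier measured from the complex of the two partners. Throughout, by bond order is meant the Wiberg bond order in the IAO basis.

Near the start of the stretch in which the bonds change, how far apart do C5 and C3 stand, and O2 and C8, and at what energy? 3% of the way along the stretch of the path in which the bonds change, the electronic energy at B3LYP-D3(BJ)/def2-SVP in the gas phase lies 13.2 kcal/mol above the complex of the two partners; C5-C3 measures 2.60 Å (bond order 0.06), O2-C8 measures 2.50 Å (0.06).

Where does the transition state that joins C5 to C3 and O2 to C8 lie? 41% of the stretch of the path in which the bonds change lies before the transition state. How high must the atoms C5, C3, O2 and C8 climb to reach it? The calculation gives a barrier of 24.7 kcal/mol at B3LYP-D3(BJ)/def2-SVP in the gas phase, in electronic energy, above the complex of the two partners. Beside it stands a barrier of 25.4 kcal/mol at ωB97M-V/def2-TZVP//B3LYP-D3(BJ)/def2-SVP in the gas phase, in electronic energy, above the complex of the two partners.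

By bond order, how far have C5-C3 and O2-C8 come at that saddle point? At the transition state the two forming bonds stand, on average, at 35% of their change in bond order; under 40% counts as early and over 60% as late, so it is early; the per cent of the stretch measures something else, the place on the way. Along the path the bonds change in one stage.

What do C5-C3 and O2-C8 measure at the next point? 51% of the way along the stretch of the path in which the bonds change, the electronic energy at B3LYP-D3(BJ)/def2-SVP in the gas phase lies 23.2 kcal/mol above the complex of the two partners; C5-C3 measures 1.99 Å (bond order 0.52), O2-C8 measures 2.04 Å (0.43). At 51% of that stretch the path is not yet at its end: the energy there lies 49.4 kcal/mol above the minimum at the product end of the path. The step as a whole carries a -26.2 kcal/mol reaction energy at B3LYP-D3(BJ)/def2-SVP in the gas phase, in electronic energy, between the minima at the two ends of the path.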